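What can be said about the height of this barrier before anything is computed for this molecule? The starting point is the drawing, and behind it the reactions that change the same bonds.

What does the drawing hold? The reactant `[H]/N=C\[N@+:6]1(O)[CH-:3][C@H:9]1C` has a ring of three atoms: the positively charged nitrogen N6, the negatively charged carbon C3, and C9, which bears a methyl group. N6 also carries a hydroxyl group and the carbon of an imine. The product `[H]/N=C\[N:6](O)/[CH:3]=[CH:9]\C` is an open chain with no formal charges.

Which bonds must change on the way? N6-C9 breaks, and with it the ring opens. C3-C9 rises to a double bond. N6 stays bonded to C3, so the product has N6 attached to one end of the new double bond.

To which group of reactions does this step belong, and how was that group counted? The class is defined by the bonds that break and change their bond order (N6-C9 breaks, and C3-C9 changes its bond order), by one reactant molecule and by the RGD1 data set, computed anew at B3LYP-D3(BJ)/def2-SVP; nothing else is shared by rule. The numbers of the class are counted over 33 of the reactions of this class from the RGD1 data set that we have computed anew, drawn by lot, each with a path of our own that joins its two ends.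

How far is the breaking bond stretched at the saddle points of these reactions? The count yields a median N6-C9 length of 1.83 Å at the transition states of the class, beside a 10th-percentile N6-C9 length of 1.73 Å.

What does that say for the present molecule, and what did its own saddle point turn out to be? As for the length, the class card's estimate of 1.84 Å for N6-C9 at the transition state, made without this reaction, came out 0.04 Å too long. The optimised structure has N6-C9 at 1.80 Å at the transition state. On the place of this point along the path, the transition state is early.

Now the energies, and a word on how they are meant: what follows is electronic energy at ωB97M-V/def2-TZVP on geometries from B3LYP-D3(BJ)/def2-SVP in the gas phase wherever nothing else is named, with each barrier counted from the minimum at the reactant end of the path.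

Where do the barriers of the class lie? The anchor is a median barrier of the class of 10.2 kcal/mol in electronic energy above the minimum at the reactant end of the path. The spread around it is marked at one end by a 10th-percentile barrier of the class of 7.0 kcal/mol and at the other by a 90th-percentile barrier of the class of 16.2 kcal/mol.

How good is such a median as a forecast when it is tried on the class itself? The test leaves a mean absolute error of 2.7 kcal/mol for the card's own estimate of the barrier in electronic energy (the median of the other members), each member left out in turn. Counted another way, for 61% of the members the left-out estimate lies within two kcal/mol of the calculated barrier.

And how did the forecast do for this ring opening? For the barrier, the class card's estimate of 10.2 kcal/mol for the barrier in electronic energy above the minimum at the reactant end of the path at ωB97M-V/def2-TZVP//B3LYP-D3(BJ)/def2-SVP in the gas phase, made without this reaction, came out 1.0 kcal/mol too low.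

What, finally, are this reaction's own energies? The opening of the ring comes with a reaction energy of -57.4 kcal/mol in electronic energy between the minima at the two ends of the path at ωB97M-V/def2-TZVP//B3LYP-D3(BJ)/def2-SVP in the gas phase. The climb to the saddle point comes out as an 11.2 kcal/mol barrier in electronic energy above the minimum at the reactant end of the path at ωB97M-V/def2-TZVP//B3LYP-D3(BJ)/def2-SVP in the gas phase.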